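What is the barrier of the step below, and how long is the carbon-carbon bond that it makes at the transition state? The forecaster could see the structures, the bonds that change, the level and the medium; it could see no number of the calculation. The reaction as drawn is `c1(c(cc(c2c1C(=O)O[C@H]2O)OC)OC)/[NH+:9]=[C:1](\c1ccc(cc1)F)C.[c:2]1([nH:5]cc[cH:7]1)C.c1ccc(cc1)OP([O-])(=O)Oc1ccccc1>>c1c(F)ccc(c1)[C@@:1]([NH:9]c1c2c(c(OC)cc1OC)[C@H](O)OC2=O)([C@H:7]1C=C[NH+:5]=[C:2]1C)C.O(c1ccccc1)P(Oc1ccccc1)([O-])=O`. The change drawn is an addition of an indole or pyrrole to an iminium ion, with a phosphate beside both.

In the reactant, N9 bears a hydrogen and a positive charge and is double-bonded to C1. C1 carries a methyl group and a fluorophenyl ring. In the pyrrole, C7 is a ring carbon bonded to C2, and C2 carries a methyl group and is bonded to N5. C1-C7 forms. N9-C1 turns into a single bond, and so does C7-C2. C2-N5 turns into a double bond, and in the product the positive charge stands on N5. The diphenyl phosphate is drawn unchanged on both sides.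

The forecaster reasoned that several features should raise the barrier. It thought that a ketiminium carbon with these two groups would be a weak and poorly accessible electrophile. It reasoned that attack at the beta position of the pyrrole would give a less delocalised cation. It argued that the phosphate anion would temper the electrophilicity of the iminium unit by binding its proton. It also pictured the phosphate bridging both nitrogen-hydrogen groups, and it judged that this arrangement should keep the barrier moderate. The forecaster expected a fairly late transition state, and it reasoned that the groups around C1 would keep the forming bond long.

The origin of both energies and geometries is OrbMol v2 (a neural network potential). Energies are gas-phase free energy (298 K, 1 atm, Grimme's treatment of low modes), measured from the starting minimum, unless said otherwise; at the start of the path the molecules form one complex.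

For the step as drawn, the calculation yields a barrier of 30.4 kcal/mol. The blind guess of 17.0 kcal/mol for the barrier ended up 13.4 kcal/mol too low. Next comes a reaction energy that comes to 27.3 kcal/mol between the path's two minima, with the products together as an ion pair. The barrier comes from one initial conformer.

The structure of the saddle point is the remaining question. GFN2-xTB supplied the bond orders, of Wiberg's kind. The bonds around the reacting carbons appear with C1-C7 with a bond order of 0.50 in the transition structure and N9-C1 with a bond order of 1.21. The pyrrole ring contributes C7-C2 with a bond order of 1.19 and C2-N5 with a bond order of 1.45.

Turning to the distance between the two reacting carbons, the optimised geometries have C1-C7 at 1.63 Å at the end of the path and C1-C7 measuring 1.95 Å in the transition structure. The guess of 2.08 Å for C1-C7 turned out 0.13 Å too long. The potential aims to copy ωB97M-V/def2-TZVPD. A correction fitted to DFT on similar steps raised the energy of the saddle point by four tenths of a kcal/mol.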